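`O=[N+]([O-])c1cccc([N:5]=[N+:7]=[N-:6])c1.O=C1OC[CH:8]=[CH:2]1`

The ring of five reacting atoms at the saddle point, N5, N7, N6, C8 and C2, belongs to the step `O=[N+]([O-])c1cccc([N:5]=[N+:7]=[N-:6])c1.O=C1OC[CH:8]=[CH:2]1>>O=C1OC[C@@H:8]2[N:6]=[N:7][N:5](c3cccc([N+](=O)[O-])c3)[C@H:2]12`. In the azide, N5 carries the aryl ring with its nitro group, N7 is the middle atom of the chain and N6 is its end. In the other molecule, C2 is bonded to the carbonyl carbon of the ring ester, and C8 to the ring methylene carbon. The step drawn here, read from left to right, is a 1,3-dipolar cycloaddition of an azide to an alkene. Two bonds form, N5-C2 and N6-C8. C2-C8 drops to a single bond, and N5-N7 drops to a single bond. The saddle point and the minima on both sides were optimised at B3LYP-D3(BJ)/def2-SVP, and each other level named below is a single point on those geometries. How high is the barrier of this step at each level, and how far apart do the levels put it? The setting, unless another is named: electronic energy, B3LYP-D3(BJ)/def2-SVP, the gas phase, with a barrier measured from the separated molecules.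

Two of the other levels keep the basis set of the geometry's own level. For the first of them, in electronic energy in the gas phase, the change from B3LYP-D3(BJ)/def2-SVP to B3LYP/def2-SVP//B3LYP-D3(BJ)/def2-SVP raises the barrier, counted from the separated molecules, by 7.5 kcal/mol. For the second, in electronic energy in the gas phase, the change from B3LYP-D3(BJ)/def2-SVP to ωB97X-D/def2-SVP//B3LYP-D3(BJ)/def2-SVP raises the barrier, counted from the separated molecules, by 4.1 kcal/mol. Two further levels carry another basis set. One of them differs from the second level in basis set alone, and here in electronic energy in the gas phase, the change from B3LYP-D3(BJ)/def2-SVP to ωB97X-D/def2-TZVP//B3LYP-D3(BJ)/def2-SVP raises the barrier, counted from the separated molecules, by 9.4 kcal/mol. The other pairs that basis set with a further functional, and for it in electronic energy in the gas phase, the change from B3LYP-D3(BJ)/def2-SVP to ωB97M-V/def2-TZVP//B3LYP-D3(BJ)/def2-SVP raises the barrier, counted from the separated molecules, by 7.3 kcal/mol.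

The barriers themselves stand in the same order, after the geometry's own level. The calculation gives the step a barrier of 12.2 kcal/mol in electronic energy above the separated molecules at B3LYP-D3(BJ)/def2-SVP in the gas phase. Next in the series stands a barrier of 19.7 kcal/mol in electronic energy above the separated molecules at B3LYP/def2-SVP//B3LYP-D3(BJ)/def2-SVP in the gas phase. Then comes a barrier of 16.3 kcal/mol in electronic energy above the separated molecules at ωB97X-D/def2-SVP//B3LYP-D3(BJ)/def2-SVP in the gas phase. With the change of basis set, the step has a barrier of 21.6 kcal/mol in electronic energy above the separated molecules at ωB97X-D/def2-TZVP//B3LYP-D3(BJ)/def2-SVP in the gas phase. The series closes with a barrier of 19.5 kcal/mol in electronic energy above the separated molecules at ωB97M-V/def2-TZVP//B3LYP-D3(BJ)/def2-SVP in the gas phase.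

What separates the two sides of the step in energy? The geometry's own level opens the series with a reaction energy that comes to -24.3 kcal/mol in electronic energy between the separate, relaxed molecules of the two sides at B3LYP-D3(BJ)/def2-SVP in the gas phase. Next stands a reaction energy that comes to -16.6 kcal/mol in electronic energy between the separate, relaxed molecules of the two sides at B3LYP/def2-SVP//B3LYP-D3(BJ)/def2-SVP in the gas phase. Then comes a reaction energy that comes to -30.6 kcal/mol in electronic energy between the separate, relaxed molecules of the two sides at ωB97X-D/def2-SVP//B3LYP-D3(BJ)/def2-SVP in the gas phase. The change of basis set brings a reaction energy that comes to -23.0 kcal/mol in electronic energy between the separate, relaxed molecules of the two sides at ωB97X-D/def2-TZVP//B3LYP-D3(BJ)/def2-SVP in the gas phase. The series closes with a reaction energy that comes to -25.5 kcal/mol in electronic energy between the separate, relaxed molecules of the two sides at ωB97M-V/def2-TZVP//B3LYP-D3(BJ)/def2-SVP in the gas phase.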